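`[F-:5].[CH3:2][Br:6]`

On paper this is as bare as a displacement gets. The carbon C2 of `[CH3:2][Br:6]` carries three hydrogens and the bromine Br6, and nothing else sits on or next to it. The other partner is a single atom with a negative charge, `[F-:5]`. The bond F5-C2 forms, the bond C2-Br6 breaks, and the charge leaves on `[Br-]` while `CF` stays behind.

The forecaster reasoned that three hydrogens on the carbon would leave the displacement about as easy as one at a saturated carbon could be. It reasoned that bromide should leave readily, since its link to carbon was thought to be long and weak. The forecaster argued that the small fluoride ion would be stabilised strongly by the polar medium, and that this stabilisation would go as the ion binds to carbon. A barrier clearly above zero was therefore expected. For the energy of the whole reaction, the forecaster thought the stronger carbon-fluorine bond would pay well, but that the weaker stabilisation of bromide by the medium would cancel part of that gain.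

Before any energy, the convention: what follows is electronic energy at ωB97M-V/def2-TZVP on geometries from B3LYP-D3(BJ)/ma-def2-SVP (no p functions on hydrogen) in a conductor-like polarizable continuum model of acetonitrile wherever nothing else is named, with each barrier counted from the separated molecules; the geometries were optimised in that medium too. For the climb to the saddle point, the calculation gives a 6.8 kcal/mol barrier in electronic energy above the separated molecules at ωB97M-V/def2-TZVP//B3LYP-D3(BJ)/ma-def2-SVP (no p functions on hydrogen) in a conductor-like polarizable continuum model of acetonitrile. The blind forecast of 14.0 kcal/mol for the barrier in electronic energy above the separated molecules at ωB97M-V/def2-TZVP//B3LYP-D3(BJ)/ma-def2-SVP (no p functions on hydrogen) in a conductor-like polarizable continuum model of acetonitrile was 7.2 kcal/mol too high. As for the two sides of the equation, the blind forecast of -18.0 kcal/mol for the reaction energy in electronic energy between the separate, relaxed molecules of the two sides at ωB97M-V/def2-TZVP//B3LYP-D3(BJ)/ma-def2-SVP (no p functions on hydrogen) in a conductor-like polarizable continuum model of acetonitrile was 10.4 kcal/mol too high.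

That one saddle point can be quoted in several kinds of energy. Zero-point energy is the vibrational energy that a molecule keeps even in its lowest state. With it included, going from electronic energy to electronic energy with zero-point energy at B3LYP-D3(BJ)/ma-def2-SVP (no p functions on hydrogen) in a conductor-like polarizable continuum model of acetonitrile moves the barrier, counted from the separated molecules, by 0.1 kcal/mol, which counts as about the same. One kind further on, going from electronic energy to enthalpy at B3LYP-D3(BJ)/ma-def2-SVP (no p functions on hydrogen) in a conductor-like polarizable continuum model of acetonitrile moves the barrier, counted from the separated molecules, by 0.4 kcal/mol, which counts as about the same. The free energy is the next kind to ask about, and going from electronic energy to free energy (harmonic, 1 atm) at B3LYP-D3(BJ)/ma-def2-SVP (no p functions on hydrogen) in a conductor-like polarizable continuum model of acetonitrile raises the barrier, counted from the separated molecules, by 7.0 kcal/mol. With the low modes handled after Grimme, the result is a 13.8 kcal/mol barrier in free energy (low modes after Grimme, 1 atm) above the separated molecules at ωB97M-V/def2-TZVP//B3LYP-D3(BJ)/ma-def2-SVP (no p functions on hydrogen) in a conductor-like polarizable continuum model of acetonitrile. Changing the standard state leaves an 11.9 kcal/mol barrier in free energy (low modes after Grimme, 1 M) above the separated molecules at ωB97M-V/def2-TZVP//B3LYP-D3(BJ)/ma-def2-SVP (no p functions on hydrogen) in a conductor-like polarizable continuum model of acetonitrile.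

What remains is the method itself, applied to the same geometries: the barrier in electronic energy above the separated molecules in a conductor-like polarizable continuum model of acetonitrile, always with the saddle point and the minima on both sides as optimised at B3LYP-D3(BJ)/ma-def2-SVP (no p functions on hydrogen), comes to 9.8 kcal/mol at B3LYP-D3(BJ)/ma-def2-SVP (no p functions on hydrogen), 4.0 kcal/mol at B3LYP-D3(BJ)/def2-TZVP, 5.9 kcal/mol at PBE0-D3(BJ)/def2-TZVP, 8.7 kcal/mol at ωB97X-D/def2-TZVP and 6.8 kcal/mol at ωB97M-V/def2-TZVP.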